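Read the two partners as drawn. In `CC[N+:4](=[CH2:8])[O-:6]` the nitrogen N4 carries an ethyl group, a formal positive charge and the negatively charged oxygen O6, and it is doubly bonded to the methylene carbon C8. In `N#C[C:3](C#N)=[CH2:2]` the carbon C3 bears two cyano groups, and its neighbour C2 is a plain methylene end.

Which bonds must change to reach `CC[N:4]1[CH2:8][CH2:2][C:3](C#N)(C#N)[O:6]1`? C8-C2 forms and O6-C3 forms. C8-N4 drops to a single bond, and C2-C3 drops to a single bond. The product ring has five members, and C3 in it holds both cyano groups beside the oxygen.

How high would one put the climb from the structures alone? The forecaster mistook the carbon end of the dipole for its nucleophilic end, which in a nitrone is the oxygen, and reasoned that the methylene end of the alkene should be the electrophilic site. It reasoned that negative charge would flow onto the carbon with the two cyano groups, which were thought to take it up readily. The forecaster expected few obstacles around the reacting atoms, and it expected an easier passage than for two unactivated partners.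

And the energy set free? The forecaster argued that two pi bonds would be traded for two sigma bonds in an unconstrained ring. It thought that the lost conjugation with the cyano groups would cost something, but that the new bonds should outweigh this.

One convention comes before any energy: unless something else is named, an energy here is an electronic energy at ωB97M-V/def2-TZVP on geometries from B3LYP-D3(BJ)/def2-SVP in the gas phase, and a barrier is counted from the separated molecules.

What does the saddle point cost? The calculation finds a barrier of 4.2 kcal/mol in electronic energy above the separated molecules at ωB97M-V/def2-TZVP//B3LYP-D3(BJ)/def2-SVP in the gas phase. On the height of the climb, the blind forecast of 10.0 kcal/mol for the barrier in electronic energy above the separated molecules at ωB97M-V/def2-TZVP//B3LYP-D3(BJ)/def2-SVP in the gas phase was 5.8 kcal/mol too high. The blind forecast of -31.0 kcal/mol for the reaction energy in electronic energy between the separate, relaxed molecules of the two sides at ωB97M-V/def2-TZVP//B3LYP-D3(BJ)/def2-SVP in the gas phase was 1.6 kcal/mol too low, which counts as a hit.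

What happens as the kind of energy is changed? With the vibrational ground level included, going from electronic energy to electronic energy with zero-point energy at B3LYP-D3(BJ)/def2-SVP in the gas phase raises the barrier, counted from the separated molecules, by 1.4 kcal/mol. One kind further, going from electronic energy to enthalpy at B3LYP-D3(BJ)/def2-SVP in the gas phase moves the barrier, counted from the separated molecules, by 0.9 kcal/mol, which counts as about the same.

The free energy of activation is the difference in free energy between the saddle point and the chosen starting point, thermal and entropic terms included, and it is the quantity that enters a rate expression.

In its plainest form the computed value is a barrier of 17.9 kcal/mol in free energy (harmonic, 1 atm) above the separated molecules at ωB97M-V/def2-TZVP//B3LYP-D3(BJ)/def2-SVP in the gas phase. With the soft vibrations handled separately the saddle point has a barrier of 18.4 kcal/mol in free energy (low modes after Grimme, 1 atm) above the separated molecules at ωB97M-V/def2-TZVP//B3LYP-D3(BJ)/def2-SVP in the gas phase.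

What do other levels make of the same geometries? Side by side, on the geometries optimised at B3LYP-D3(BJ)/def2-SVP, the saddle point's and those of the minima on both sides, the barrier in electronic energy above the separated molecules in the gas phase comes to -3.0 kcal/mol at B3LYP-D3(BJ)/def2-SVP, 4.2 kcal/mol at M06-2X/def2-TZVP, -5.0 kcal/mol at PBE0-D3(BJ)/def2-SVP, 3.0 kcal/mol at ωB97X-D/6-311+G(d,p) and 4.2 kcal/mol at ωB97M-V/def2-TZVP. Against the level of the geometry itself, going from B3LYP-D3(BJ)/def2-SVP to M06-2X/def2-TZVP//B3LYP-D3(BJ)/def2-SVP, in electronic energy in the gas phase, raises the barrier, counted from the separated molecules, by 7.2 kcal/mol, and going from B3LYP-D3(BJ)/def2-SVP to PBE0-D3(BJ)/def2-SVP//B3LYP-D3(BJ)/def2-SVP, in electronic energy in the gas phase, lowers the barrier, counted from the separated molecules, by 1.9 kcal/mol.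

Which value belongs to the other standard state? There the optimised structures yield a barrier of 16.5 kcal/mol in free energy (low modes after Grimme, 1 M) above the separated molecules at ωB97M-V/def2-TZVP//B3LYP-D3(BJ)/def2-SVP in the gas phase.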